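`CC(=O)O/[CH:9]=[CH:8]/[CH:5]=[CH:4]/C.FC(F)[CH:6]=[O:7]`

Let us start at the board with the ring of six reacting atoms at the saddle point, C4, C5, C8, C9, O7 and C6, in this step: `CC(=O)O/[CH:9]=[CH:8]/[CH:5]=[CH:4]/C.FC(F)[CH:6]=[O:7]>>CC(=O)O[C@@H:9]1[CH:8]=[CH:5][C@H:4](C)[C@@H:6](C(F)F)[O:7]1`. The step drawn here, read from left to right, is a hetero-Diels-Alder reaction of a diene with a heterodienophile. On the left, C9 carries the acetoxy group and C4 the methyl group, at the two ends of the four-carbon chain. C6 carries the difluoromethyl group, and O7 is its carbonyl oxygen. Reading the two sides of the drawing, two bonds form: C4-C6 is one new bond and C9-O7 is the other. C5-C8 rises to a double bond. C4-C5 drops to a single bond, C8-C9 drops to a single bond, and C6-O7 drops to a single bond. The saddle point is exo, with the difluoromethyl group as the reference group.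

The saddle point and the minima on both sides were optimised at B3LYP-D3(BJ)/def2-SVP, and every other level is a single point on those geometries. Our questions are plain. What does each other level do to the barrier of this one saddle point? And how high is the barrier at each level? For our convention, here the level is B3LYP-D3(BJ)/def2-SVP in the gas phase, energies are told in electronic energy and a barrier is measured from the separated molecules, save where something else is named.

We begin with the level that keeps the functional and exchanges the basis set: going from B3LYP-D3(BJ)/def2-SVP to B3LYP-D3(BJ)/6-31G(d)//B3LYP-D3(BJ)/def2-SVP, in electronic energy in the gas phase, moves the barrier, counted from the separated molecules, by 0.2 kcal/mol: the two values count as about the same. Next comes the level with another functional and another basis set: going from B3LYP-D3(BJ)/def2-SVP to M06-2X/def2-TZVP//B3LYP-D3(BJ)/def2-SVP, in electronic energy in the gas phase, raises the barrier, counted from the separated molecules, by 7.6 kcal/mol.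

Now the barriers themselves. With the saddle point and the minima on both sides kept as optimised at B3LYP-D3(BJ)/def2-SVP, the barrier in electronic energy above the separated molecules in the gas phase comes to 9.7 kcal/mol at B3LYP-D3(BJ)/def2-SVP, 9.5 kcal/mol at B3LYP-D3(BJ)/6-31G(d) and 17.3 kcal/mol at M06-2X/def2-TZVP.

For the two ends of the path, the calculation gives a reaction energy of -35.9 kcal/mol between the separate, relaxed molecules of the two sides, in electronic energy at B3LYP-D3(BJ)/def2-SVP in the gas phase. Beside it stands a reaction energy of -35.7 kcal/mol between the separate, relaxed molecules of the two sides, in electronic energy at B3LYP-D3(BJ)/6-31G(d)//B3LYP-D3(BJ)/def2-SVP in the gas phase. The third value is a reaction energy of -36.7 kcal/mol between the separate, relaxed molecules of the two sides, in electronic energy at M06-2X/def2-TZVP//B3LYP-D3(BJ)/def2-SVP in the gas phase.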